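The azide `Clc1ccc([N:7]=[N+:2]=[N-:5])cc1` carries a para-chlorophenyl ring on N7, with N2 in the middle of the chain and N5 as its free terminus. The alkene `CO[C:8](C)=[CH2:3]` bears a methoxy group and a methyl group on C8, while C3 is an unsubstituted methylene end. As drawn, the two partners combine thus: `Clc1ccc([N:7]=[N+:2]=[N-:5])cc1.CO[C:8](C)=[CH2:3]>>CO[C@:8]1(C)[N:5]=[N:2][N:7](c2ccc(Cl)cc2)[CH2:3]1`. As drawn, from left to right, this step is a 1,3-dipolar cycloaddition of an azide to an alkene. N7-C3 and N5-C8 are the two new bonds, and they close the product ring of five atoms: C8, N5, N2, N7 and C3.

From these structures the forecaster reasoned that the methoxy group on C8 would push electron density onto C3. The forecaster mistakenly thought that the chlorophenyl ring would leave N7 the more electrophilic azide end, though that end is really the free terminus, N5. On that mistaken premise, the frontier orbitals would be matched, which should lower the barrier relative to an unactivated alkene. The azide would still have to bend, and the enol ether would give up its conjugation with the methoxy oxygen. C8 should also end as a quaternary centre, and the forecaster judged that these costs would offset part of that gain. For the whole step, the forecaster reasoned that two pi bonds would give way to two sigma bonds. The azide should also gain an ordinary nitrogen-nitrogen double bond, and that exchange should release much energy. Against this, the azide would lose its conjugation with the aryl ring (probably a mistaken premise, since the N7 lone pair can still conjugate with that ring in the product), and the enol ether would lose the donation from its oxygen. The new ring and the substituted C8 should each cost some energy. The forecaster concluded that the step would still release energy clearly on balance.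

Unless something else is named, an energy here is an electronic energy at ωB97M-V/def2-TZVP on geometries from B3LYP-D3(BJ)/def2-SVP in the gas phase and a barrier is counted from the separated molecules. The calculation finds a barrier that comes to 26.8 kcal/mol above the separated molecules, in electronic energy at ωB97M-V/def2-TZVP//B3LYP-D3(BJ)/def2-SVP in the gas phase. The blind forecast of 18.0 kcal/mol for the barrier in electronic energy above the separated molecules at ωB97M-V/def2-TZVP//B3LYP-D3(BJ)/def2-SVP in the gas phase came out 8.8 kcal/mol too low.

The number also depends on the method applied to the structures, which stay fixed while the energy is evaluated anew. Keeping the structures of the saddle point and of the minima on both sides as B3LYP-D3(BJ)/def2-SVP gave them, the barrier in electronic energy above the separated molecules in the gas phase is 19.9 kcal/mol at B3LYP-D3(BJ)/def2-SVP, 29.3 kcal/mol at M06-2X/def2-TZVP, 25.5 kcal/mol at ωB97X-D/6-311+G(d,p), 28.7 kcal/mol at ωB97X-D/def2-TZVP and 26.8 kcal/mol at ωB97M-V/def2-TZVP. Each of the other methods can then be set against the one that produced the geometries. First, with B3LYP-D3(BJ)/def2-SVP as the reference, M06-2X/def2-TZVP//B3LYP-D3(BJ)/def2-SVP gives a barrier, counted from the separated molecules, that is 9.4 kcal/mol higher, in electronic energy in the gas phase. Next, with B3LYP-D3(BJ)/def2-SVP as the reference, ωB97X-D/6-311+G(d,p)//B3LYP-D3(BJ)/def2-SVP gives a barrier, counted from the separated molecules, that is 5.6 kcal/mol higher, in electronic energy in the gas phase. Finally, with B3LYP-D3(BJ)/def2-SVP as the reference, ωB97X-D/def2-TZVP//B3LYP-D3(BJ)/def2-SVP gives a barrier, counted from the separated molecules, that is 8.8 kcal/mol higher, in electronic energy in the gas phase.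

The path ends in a -27.5 kcal/mol reaction energy between the minima at the two ends of the path, in electronic energy at ωB97M-V/def2-TZVP//B3LYP-D3(BJ)/def2-SVP in the gas phase. The step also carries a -21.8 kcal/mol reaction energy between the minima at the two ends of the path, in electronic energy at B3LYP-D3(BJ)/def2-SVP in the gas phase. The two sides show a -28.7 kcal/mol reaction energy between the separate, relaxed molecules of the two sides, in electronic energy at ωB97M-V/def2-TZVP//B3LYP-D3(BJ)/def2-SVP in the gas phase. For the energy of the whole step, the blind forecast of -26.0 kcal/mol for the reaction energy in electronic energy between the separate, relaxed molecules of the two sides at ωB97M-V/def2-TZVP//B3LYP-D3(BJ)/def2-SVP in the gas phase came out 2.7 kcal/mol too high.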